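All the forecaster could see was the drawing of the step, the bonds that change, the level and the medium; no number from the calculation was in view. The step as drawn is `O=c1o[cH:6][cH:5][cH:7][cH:3]1.c1csc([CH:1]=[CH2:9])c1>>O=C1O[C@@H:6]2[CH:5]=[CH:7][C@H:3]1[CH2:9][C@@H:1]2c1cccs1`. The step drawn here, read from left to right, is a Diels-Alder reaction of a 2-pyrone with an alkene. Partner A is `O=c1[cH:3][cH:7][cH:5][cH:6]o1`, which bears C3, C5, C6 and C7, and partner B is `[CH2:9]=[CH:1]c1cccs1`, which bears C1 and C9.

Reading the drawing, partner A is a six-membered ring in which the carbonyl carbon stands between C3 and the ring oxygen, and that oxygen is joined to C6. Between C3 and C6 run C7 and C5. In partner B, C9 is the unsubstituted end of the vinyl group, and C1 carries the thiophene ring. Two bonds form, C3-C9 and C6-C1, and C7-C5 rises to a double bond in the drawn product, while C9-C1, C3-C7 and C5-C6 drop to single bonds.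

The forecaster reasoned that the carbonyl group next to C3 would pull electron density out of that end of the ring, and that the ring oxygen next to C6 would push density in; it thus mistook C3 for the electrophilic end of the diene, which in this pyrone is C6. It also thought that the thienyl group would build up density on C9. The forecaster assumed that C9 would be the more open site as well. It concluded that the main interaction would develop between C3 and C9, and that this bond should be the more developed of the two at the transition state. The forecaster expected C6-C1 to trail clearly, with the thienyl group on C1 expected to resist the approach on the ring oxygen side. The barrier should have to pay for disturbing the conjugated ring of partner A and the conjugation of the vinyl group with the thiophene ring. Having mistaken C3 for the electrophilic end, the forecaster thought that the two reacting ends were matched in polarity, and that this would win some of that cost back. With one new bond expected to stay long, the transition state should sit early on the path.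

Now to the calculation. The saddle point has a single imaginary frequency of 494i cm-1, and the path has a single stage. The optimised structure has C3-C9 measuring 2.09 Å at the transition state. The forecast of 2.12 Å for C3-C9 came out 0.03 Å too long, which counts as a hit. At the ring oxygen end, the structure has C6-C1 measuring 2.29 Å. On this bond, the forecast of 2.55 Å for C6-C1 came out 0.26 Å too long. For scale, the path finishes with C3-C9 measuring 1.56 Å at the product end of the path and C6-C1 measuring 1.56 Å.

Energies come next, and what follows is electronic energy at PBE0-D3(BJ)/def2-TZVP on geometries from B3LYP-D3(BJ)/def2-SVP in the gas phase, with each barrier counted from the separated molecules, wherever nothing else is named. The whole step comes to a reaction energy of -27.3 kcal/mol between the separate, relaxed molecules of the two sides, in electronic energy at PBE0-D3(BJ)/def2-TZVP//B3LYP-D3(BJ)/def2-SVP in the gas phase. On the question of the medium, going from the gas phase to the SMD (solvation model based on density) continuum model of toluene at B3LYP-D3(BJ)/def2-SVP, in electronic energy, moves the barrier, counted from the separated molecules, by 0.7 kcal/mol: the two values count as about the same. With a polar medium in place of that one, going from the gas phase to the SMD (solvation model based on density) continuum model of acetonitrile at B3LYP-D3(BJ)/def2-SVP, in electronic energy, moves the barrier, counted from the separated molecules, by 0.5 kcal/mol: the two values count as about the same. Keeping the structures of the saddle point and of the minima on both sides as B3LYP-D3(BJ)/def2-SVP gave them, the barrier in electronic energy above the separated molecules in the gas phase is 16.3 kcal/mol at B3LYP-D3(BJ)/def2-SVP, 27.2 kcal/mol at B3LYP/6-31G(d), 13.3 kcal/mol at PBE0-D3(BJ)/def2-SVP, 19.4 kcal/mol at ωB97X-D/def2-SVP and 16.4 kcal/mol at PBE0-D3(BJ)/def2-TZVP. The blind forecast of 21.0 kcal/mol for the barrier in electronic energy above the separated molecules at PBE0-D3(BJ)/def2-TZVP//B3LYP-D3(BJ)/def2-SVP in the gas phase came out 4.6 kcal/mol too high.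

That leaves the look of the transition state, and here charges are IAO charges and bond orders are Wiberg bond orders in the IAO basis, at B3LYP-D3(BJ)/def2-SVP. The saddle point carries a C3-C9 bond order of 0.46 at the transition state and a C6-C1 bond order of 0.33. Along the four-carbon stretch of partner A, that structure has a C3-C7 bond order of 1.30, a C7-C5 bond order of 1.49 and a C5-C6 bond order of 1.36. The vinyl double bond of partner B stands at a C9-C1 bond order of 1.39. In terms of progress, C3-C9 has made 48% of its change in bond order, and C6-C1 has made 35% of its change in bond order. On average the two forming bonds stand at 42% of their change in bond order, with a synchronicity of 0.85 at the transition state. The blind forecast that the transition state would be early does not hold: the saddle point is central.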